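`C[N-:5][N+:8]#[C:4]C(F)(F)F.C[CH:6]=[CH2:2]>>C[N:5]1[N:8]=[C:4](C(F)(F)F)[CH2:2][C@@H:6]1C`

`C[N-:5][N+:8]#[C:4]C(F)(F)F.COC(=O)O[CH:6]=[CH2:2]>>COC(=O)O[C@@H:6]1[N:5](C)[N:8]=[C:4](C(F)(F)F)[CH2:2]1`

Taken from left to right as drawn, the one reaction is a 1,3-dipolar cycloaddition of a nitrile imine to an alkene and so is the other.

The single change between the two structures is the group on C6: the methyl member carries a methyl group there, the methoxycarbonyloxy member a methoxycarbonyloxy group, joined to C6 through an oxygen atom whose other bond runs to a carbonyl carbon bearing a methoxy group. On the left-hand side of each member stand two separate molecules. One is the same nitrile imine in both members, an open chain in which N5 carries a methyl group and a negative formal charge, N8 carries a positive formal charge and is joined to N5 and triply bonded to C4, and C4 carries a trifluoromethyl group. The other is an alkene, with C6 doubly bonded to the methylene end C2. On the right-hand side of each member stands one molecule, a five-membered ring of N5, N8, C4, C2 and C6 with no formal charges. Two bonds are new in both members: C4-C2 and N5-C6. No pair of labelled atoms bonded on the left stands unbonded on the right. C4-N8, triple on the left, is a double bond on the right, and C2-C6 drops to a single bond. The changed group thus stands on an atom whose bonds change, on both sides: on the left at the substituted end of the double bond, on the right at the ring carbon bonded to N5 and C2.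

The four numbers rest on the structures optimised at B3LYP-D3(BJ)/def2-SVP; gas phase and electronic energy are common to the four reaction energies; lower means further towards the negative; at 1.0 kcal/mol or less apart, two reaction energies are too close to call; one definition serves both members: right-hand side less left-hand side, taken between the separate, relaxed molecules of the two sides.

At M06-2X/def2-TZVP, -72.8 kcal/mol is computed as the reaction energy of the methyl member, -75.6 kcal/mol as that of the methoxycarbonyloxy member; the two differ by 2.8 kcal/mol, with the methoxycarbonyloxy member the lower.

The methyl member's reaction energy at ωB97M-V/def2-TZVP amounts to -75.7 kcal/mol, the methoxycarbonyloxy member's to -79.3 kcal/mol; the two differ by 3.6 kcal/mol, with the methoxycarbonyloxy member the lower.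

On paper, the methoxycarbonyloxy member's reaction forwards and the methyl member's backwards add up to an exchange, whose energy is the methoxycarbonyloxy member's reaction energy less the methyl member's.

The step from M06-2X/def2-TZVP to ωB97M-V/def2-TZVP changes the reaction energy of the methyl member by -2.9 kcal/mol and that of the methoxycarbonyloxy member by -3.7 kcal/mol: the difference goes from -2.8 kcal/mol to -3.6 kcal/mol, a change of 0.8 kcal/mol.

From 178 reactions of this class 149 pairs were formed and counted: 0.2 kcal/mol is the median size of a difference's change, 3.3 kcal/mol that of a reaction energy's shift; in eight pairs out of ten the change is 0.5 kcal/mol or less; a lower member is named at M06-2X/def2-TZVP in 97 pairs; at ωB97M-V/def2-TZVP that member stays lower in 94, gives way in none, and the call is too close in 3; that count includes this pair.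

Given a further pair from this class, estimate the difference at ωB97M-V/def2-TZVP by the one at M06-2X/def2-TZVP; eight times out of ten the two lie within 0.5 kcal/mol; in 94 of the 97 ranked pairs the lower member stays the same; for a single reaction energy the median shift is 3.3 kcal/mol, two times the difference's 0.2 kcal/mol or more; the 0.5 kcal/mol reflects how the differences scatter, not how accurate either level is.

In this pair the difference changes by 0.8 kcal/mol, outside the rule's 0.5 kcal/mol; the ranking is the same both times: the methoxycarbonyloxy member lies lower at M06-2X/def2-TZVP and at ωB97M-V/def2-TZVP.

How often such an estimate holds was counted on some computed cases of the class; for further cases it may hold less often.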